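Start with the alkyne, `[CH:3]#[C:5]c1ccc(C(F)(F)F)cc1`: its end carbon C3 carries one hydrogen, and its inner carbon C5 carries a benzene ring joined directly to it. That ring has a trifluoromethyl group at the para position, opposite the alkyne. The other partner, `[N-:6]=[N+:1]=[O:8]`, is a chain of three atoms with no further groups on it: N6 at one end with the formal minus charge, N1 in the middle with the formal plus charge, and O8 at the other end. The reaction as drawn is `[N-:6]=[N+:1]=[O:8].FC(F)(F)c1ccc([C:5]#[CH:3])cc1>>FC(F)(F)c1ccc(-[c:5]2[n:6][n:1][o:8][cH:3]2)cc1`. The step drawn here, read from left to right, is a 1,3-dipolar cycloaddition of nitrous oxide to an alkyne.

Two new bonds form. O8-C3 joins the oxygen end of the chain to the carbon that bears hydrogen, and N6-C5 joins the nitrogen end to the carbon that bears the benzene ring. At the saddle point the reacting atoms form a ring of five atoms. C3-C5 is drawn as a triple bond in the alkyne and as a ring bond in the product. O8-N1 and N1-N6 are both drawn double in the chain and become ring bonds in the product. The product, `FC(F)(F)c1ccc(-[c:5]2[cH:3][o:8][n:1][n:6]2)cc1`, has a five-membered ring in which N1 stands between N6 and O8, and the aryl group stands on C5, next to N6.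

Barriers are heights above the separated molecules; a solvent model enters by single points alone, on the geometries optimised in the gas phase; the barriers told here are electronic energies, all at B3LYP-D3(BJ)/def2-SVP. This step has a barrier of 24.6 kcal/mol in the gas phase and one of 25.7 kcal/mol in a conductor-like polarizable continuum model of toluene, a shift of +1.1 kcal/mol with the change of medium. Among the steps counted for the class, 119 in all, the same change of medium shifts the barrier by +1.0 kcal/mol in the median, and by +0.8 kcal/mol to +1.3 kcal/mol in eight of ten; this step belongs to those counted and lies within that span. When a further step of the class is taken up, the class's rule gives that step's barrier in the conductor-like model of toluene as the one in the gas phase plus 1.0 kcal/mol, the margin being 0.3 kcal/mol (so far does the span reach from its median); the margin is as wide as the shift scatters in the class and says nothing of a model's accuracy. Worked through for this step, 24.6 kcal/mol plus 1.0 kcal/mol equals 25.6 kcal/mol, and the calculation in the conductor-like model of toluene has 25.7 kcal/mol, a distance of 0.1 kcal/mol, inside the margin; without the 1.0 kcal/mol of the rule the gap is 1.1 kcal/mol.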